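In `O=C[C:7](CCC/[CH:1]=[CH:8]/[CH:4]=[CH2:9])=[CH2:2]>>O=C[C@@:7]12CCC[C@@H:1]1[CH:8]=[CH:4][CH2:9][CH2:2]2`, the bonds to be made are C9-C2 and C1-C7, and no bond has to be broken outright. As drawn, from left to right, this step is an intramolecular Diels-Alder reaction.

The reactant is one open-chain molecule. Its carbons C1, C8, C4 and C9 form a conjugated diene, with double bonds between C1 and C8 and between C4 and C9, joined by the single bond C4-C8. C9 is a terminal methylene carbon with two hydrogens, and C4 and C8 carry one hydrogen each. C1 carries one hydrogen and a chain of three methylene groups; its double bond is drawn trans, with that chain and C4 on opposite sides. The chain runs to C7, which carries a formyl group and is doubly bonded to C2, a second terminal methylene carbon.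

C9-C2 forms between the two methylene ends, and C1-C7 forms between the two carbons that carry the chain. C4-C8 rises to a double bond. C9-C4 drops to a single bond, C8-C1 drops to a single bond, and C2-C7 drops to a single bond. The formyl group stays on C7, and its carbon-oxygen double bond stays as drawn.

The product has two new rings that share C1-C7: a six-membered ring of C7, C1, C8, C4, C9 and C2, with its one double bond at C4-C8, and a five-membered ring of C1, C7 and the three methylene groups. C7 now bears the formyl group, the chain, C1 and C2. C1 bears one hydrogen, and both C1 and C7 are drawn as stereocentres.

Both barriers count from the reactant at its lowest located minimum, at B3LYP-D3(BJ)/def2-SVP in the gas phase, with geometries and harmonic frequencies of that level; in this class one molecule passes through the saddle point. The energy that vibrations keep at absolute zero, the zero-point energy, differs between starting point and saddle point: that difference is added. In electronic energy 19.3 kcal/mol, with zero-point energy 20.3 kcal/mol: this reaction's correction comes to +1.0 kcal/mol. In the 338 reactions counted for this class the median correction is +0.8 kcal/mol, four in five from +0.4 kcal/mol to +1.1 kcal/mol. Adding 0.8 kcal/mol to the electronic barrier of each of these reactions gave the one with zero-point energy to within 0.4 kcal/mol in at least four cases in five: the margin to keep. 19.3 kcal/mol plus 0.8 kcal/mol makes 20.1 kcal/mol; computed: 20.3 kcal/mol; the gap, 0.2 kcal/mol, lies inside the margin.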